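`CC(C)(C)[CH:7]=[N+:3]=[N-:4].CO[C:2]#[CH:8]>>CO[C:2]1=[CH:8][N:4]=[N:3][C@@H:7]1C(C)(C)C`

`COC(=O)[CH:7]=[N+:3]=[N-:4].CO[C:2]#[CH:8]>>COC(=O)[C@@H:7]1[N:3]=[N:4][CH:8]=[C:2]1OC`

One class holds both reactions shown: taken from left to right as drawn, either one is a 1,3-dipolar cycloaddition of a diazo compound to an alkyne.

Same in both members: the alkyne, with its methoxy group on C2 and a hydrogen on C8, and the diazo unit of the partner, where C7 carries one hydrogen and is joined to N3, and N3 to N4. The left-hand side of each member is two separate molecules: the diazo compound, with a formal plus on N3 and a formal minus on N4, and the alkyne. The right-hand side of each is one molecule, a five-membered ring running C7, N3, N4, C8, C2 and back to C7, with no formal charges. Two bonds form, the same two in both members: C7-C2 and N4-C8. No pair of atoms bonded on the left-hand side comes apart on the right-hand side. C7-N3, double on the left-hand side, drops to a single bond, and C2-C8, triple on the left-hand side, is a double bond in the ring. Now the one changed group: the tert-butyl member has a tert-butyl group on C7, the methoxycarbonyl member a methoxycarbonyl group. On both sides of each reaction that group is bonded directly to C7, an atom whose bonds change. In the ring, C7 stands between N3 and C2.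

The same structures, those optimised at B3LYP-D3(BJ)/def2-SVP, are used at both levels; for both members the reaction energy is taken between the separate, relaxed molecules of the two sides, right-hand side less left-hand side; the reaction energies compared are electronic ones, for the gas phase; two reaction energies within 1.0 kcal/mol of each other are too close to call; otherwise the more negative one is named as the lower.

At B3LYP/def2-SVP the tert-butyl member shows a reaction energy of -59.5 kcal/mol, the methoxycarbonyl member one of -49.0 kcal/mol: a difference of 10.5 kcal/mol, and the tert-butyl member lies lower.

At B3LYP-D3(BJ)/def2-SVP the reaction energy of the tert-butyl member is -66.9 kcal/mol and that of the methoxycarbonyl member -54.8 kcal/mol; the tert-butyl member's reaction energy is the lower of the two, by 12.1 kcal/mol.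

The methoxycarbonyl member's reaction energy less the tert-butyl member's equals the energy of an exchange on paper, in which the methoxycarbonyl member's reaction runs forwards and the tert-butyl member's backwards.

The tert-butyl member's reaction energy shifts by -7.4 kcal/mol between B3LYP/def2-SVP and B3LYP-D3(BJ)/def2-SVP; the methoxycarbonyl member's shifts by -5.8 kcal/mol; the difference between the two changes by 1.6 kcal/mol, from +10.5 kcal/mol to +12.1 kcal/mol.

The count for this class covers 566 pairs built from 491 reactions: by size, reaction energies shift by 6.8 kcal/mol in the median and differences change by 0.8 kcal/mol; eight in ten differences change by no more than 1.6 kcal/mol; 415 pairs can be ranked at B3LYP/def2-SVP, and at B3LYP-D3(BJ)/def2-SVP the ranking is unchanged in 372, reversed in 7 and lost, as too close, in 36; this pair was itself counted for the class.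

On a further pair from this class, carry the difference at B3LYP/def2-SVP over unchanged; eight times out of ten the difference at B3LYP-D3(BJ)/def2-SVP lies within 1.6 kcal/mol of that; the lower member stays the lower in 372 of 415 pairs that can be ranked; one reaction energy alone shifts by 6.8 kcal/mol in the median, at least double the 0.8 kcal/mol of a difference; what is measured is the change of level, not the error of either level.

This pair's own difference changes by 1.6 kcal/mol between the two settings, within the rule's 1.6 kcal/mol; at B3LYP/def2-SVP as at B3LYP-D3(BJ)/def2-SVP, the lower reaction energy belongs to the tert-butyl member.

How often such an estimate holds was counted on some computed cases of the class; for further cases it may hold less often.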